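Student: If I quote a barrier for this allyl vinyl ether rearrangement, how does the number depend on the level that I name with it?

Tutor: Start with the ring of atoms in which the bonds change. Follow the chain in `O=C(C(F)(F)F)/[CH:6]=[CH:4]/[O:2][CH2:1][CH:3]=[CH2:9]`: C6, C4, O2, C1, C3, C9. At the saddle point these reacting atoms form a ring of six atoms, and its shape there is a boat. The two ends of the chain are C6, which carries the trifluoroacetyl group, and C9, the methylene end of the allyl group. Across that gap C6-C9 forms. On the opposite side of the ring O2-C1 breaks. The other four bonds change their order. C4-O2 rises to a double bond, and C4 ends as an aldehyde carbon. C1-C3 rises to a double bond. C6-C4 drops to a single bond, and C3-C9 drops to a single bond. The product is `O=C(C(F)(F)F)[C@H:6]([CH2:9][CH:3]=[CH2:1])[CH:4]=[O:2]`, in which C6 bears the aldehyde group, the trifluoroacetyl group and the allyl chain.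

That is all the drawing tells us. How high is the saddle point above the reactant? What does each other level give on the same set of optimised structures? For any energy we need a convention: barriers are counted from the reactant at its lowest located minimum; unless something else is named they are given in electronic energy, in the gas phase, at B3LYP-D3(BJ)/def2-SVP. With the geometry's own level the step has a 31.1 kcal/mol barrier in electronic energy above the reactant at its lowest located minimum at B3LYP-D3(BJ)/def2-SVP in the gas phase. The product side lies at a -5.7 kcal/mol reaction energy in electronic energy between the separate, relaxed molecules of the two sides at B3LYP-D3(BJ)/def2-SVP in the gas phase.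

Now we go through the other levels, one name at a time. Single points then yield a 34.7 kcal/mol barrier in electronic energy above the reactant at its lowest located minimum at B3LYP/def2-SVP//B3LYP-D3(BJ)/def2-SVP in the gas phase. Seen from the other side, at B3LYP-D3(BJ)/def2-SVP, in electronic energy, the D3(BJ) dispersion term lowers the barrier, counted from the reactant at its lowest located minimum, by 3.6 kcal/mol.

Next comes another level with the same basis set. Here the calculation finds a 35.1 kcal/mol barrier in electronic energy above the reactant at its lowest located minimum at PBE0-D3(BJ)/def2-SVP//B3LYP-D3(BJ)/def2-SVP in the gas phase. As for the difference, in electronic energy in the gas phase, the change from B3LYP-D3(BJ)/def2-SVP to PBE0-D3(BJ)/def2-SVP//B3LYP-D3(BJ)/def2-SVP raises the barrier, counted from the reactant at its lowest located minimum, by 4.0 kcal/mol.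

The third level with this basis set returns a 38.6 kcal/mol barrier in electronic energy above the reactant at its lowest located minimum at ωB97X-D/def2-SVP//B3LYP-D3(BJ)/def2-SVP in the gas phase. Against the starting value, in electronic energy in the gas phase, the change from B3LYP-D3(BJ)/def2-SVP to ωB97X-D/def2-SVP//B3LYP-D3(BJ)/def2-SVP raises the barrier, counted from the reactant at its lowest located minimum, by 7.5 kcal/mol.

One level remains, and it differs in basis set as well. For it the step shows a 39.4 kcal/mol barrier in electronic energy above the reactant at its lowest located minimum at M06-2X/def2-TZVP//B3LYP-D3(BJ)/def2-SVP in the gas phase. Set beside the geometry's own level, in electronic energy in the gas phase, the change from B3LYP-D3(BJ)/def2-SVP to M06-2X/def2-TZVP//B3LYP-D3(BJ)/def2-SVP raises the barrier, counted from the reactant at its lowest located minimum, by 8.3 kcal/mol.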